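How high is the barrier of the step `c1ccc(C[CH:6]=[CH2:2])cc1.FC(F)(F)[C:10](=[O:3])[O:7][OH:9]>>c1ccc(C[C@H:6]2[CH2:2][O:9]2)cc1.FC(F)(F)[C:10]([OH:3])=[O:7]`, and what does its transition state look like?

The forecaster's first thought was that the trifluoromethyl group would be the decisive substituent. As drawn, from left to right, this step is an epoxidation of an alkene by a peracid (the Prilezhaev reaction). Partner A is `[CH2:2]=[CH:6]Cc1ccccc1`, which bears C2 and C6, and partner B is `[O:3]=[C:10]([O:7][OH:9])C(F)(F)F`, which bears O3, H9, O7, O9 and C10.

Reading the drawing comes next. In partner B, O9 bears H9 and is bonded to O7, and O7 is bonded to C10, which also carries O3 and the trifluoromethyl group. In partner A, C6 and C2 share the double bond, C2 is the methylene end and C6 carries the benzyl group. As drawn, C2-O9, C6-O9 and H9-O3 form, while O9-H9 and O9-O7 break. C2-C6 drops to a single bond, C10-O3 drops to a single bond and O7-C10 rises to a double bond. H9 has to travel from O9 to O3, and O9 ends up bonded to both C2 and C6, while O3 and O7 stay on C10.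

The forecaster reasoned that the electron withdrawal of the trifluoromethyl group would make O9 markedly more electrophilic. The forecaster expected a low electronic barrier for this peracid. The forecaster argued that the loss of translational and rotational entropy on bringing two molecules together would add a penalty to the free energy. A reactive peracid and a substantial exothermicity should make the transition state early. The forecaster pictured the forming carbon-oxygen bonds as still long at that point and the O9-O7 bond as only moderately stretched.

The answer begins with the height of the climb, and unless something else is named, an energy here is a free energy (low modes after Grimme, 1 M) at ωB97M-V/def2-TZVP on geometries from B3LYP-D3(BJ)/def2-SVP in the gas phase and a barrier is counted from the separated molecules. Counting electronic energy alone, the saddle point stands at a barrier of 4.9 kcal/mol in electronic energy above the separated molecules at B3LYP-D3(BJ)/def2-SVP in the gas phase. Turning to free energy, on the geometries optimised at B3LYP-D3(BJ)/def2-SVP, the saddle point's and those of the minima on both sides, the barrier in free energy (low modes after Grimme, 1 M) above the separated molecules in the gas phase comes to 17.1 kcal/mol at B3LYP-D3(BJ)/def2-SVP, 33.4 kcal/mol at M06-2X/def2-TZVP, 21.5 kcal/mol at PBE0-D3(BJ)/def2-SVP, 29.2 kcal/mol at ωB97X-D/def2-TZVP and 29.0 kcal/mol at ωB97M-V/def2-TZVP. The blind forecast of 21.0 kcal/mol for the barrier in free energy (low modes after Grimme, 1 M) above the separated molecules at ωB97M-V/def2-TZVP//B3LYP-D3(BJ)/def2-SVP in the gas phase came out 8.0 kcal/mol too low. For the whole step, the calculation has a -50.9 kcal/mol reaction energy in free energy (low modes after Grimme, 1 M) between the separate, relaxed molecules of the two sides at ωB97M-V/def2-TZVP//B3LYP-D3(BJ)/def2-SVP in the gas phase.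

How is the energy of the saddle point shared between the partners? The electronic distortion energy of partner A at B3LYP-D3(BJ)/def2-SVP in the gas phase, 2.0 kcal/mol, is smaller than that of partner B, 23.1 kcal/mol. Against this the calculation places an electronic interaction energy of -20.3 kcal/mol between the two distorted partners at the transition state at B3LYP-D3(BJ)/def2-SVP in the gas phase.

Now the geometry of the saddle point, which carries a single imaginary frequency of 394i cm-1. The O9-O7 bond starts from an O9-O7 distance of 1.43 Å at the reactant end of the path and stands at an O9-O7 distance of 1.80 Å at the transition state. The forecast of 1.88 Å for O9-O7 came out 0.08 Å too long, which counts as a hit. At the oxygen-carbon contacts, the optimised structure has a C6-O9 distance of 2.10 Å. The forecast of 2.15 Å for C6-O9 came out 0.05 Å too long, which counts as a hit. The second contact completes the pair: C2-O9 at the transition state, 2.18 Å, is longer than C6-O9, 2.10 Å. What of the hydrogen that has to move from O9 to O3? O9-H9 at the transition state, 1.00 Å, is shorter than H9-O3, 1.74 Å.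

How far has each bond come? For this question, the bond orders are of Wiberg's kind, in the IAO basis and the charges are IAO charges, at B3LYP-D3(BJ)/def2-SVP. On the oxygen that leaves, the calculation has a charge of -0.13 e on O7 at the reactant end of the path and a charge of -0.29 e on O7 at the transition state. Along the path the bonds change in one stage. For the two carbon-oxygen bonds, C2-O9 has covered 29% of the way to its product bond order at the transition state, and C6-O9 has covered 28% of the way to its product bond order. On the bond being cleaved, O9-O7 has covered 44% of the way to its product bond order. For the hydrogen, O9-H9 has covered 5% of the way to its product bond order, and H9-O3 has covered 12% of the way to its product bond order. On average the several forming and breaking bonds stand at 24% of their change in bond order. The blind forecast that the transition state would be early holds: the saddle point is early.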